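Start from the groups on the reacting atoms in `C/[N:2]=[C:5](\c1ccccc1F)[O:6][c:9]1ccccc1>>C[N:2]([C:5](c1ccccc1F)=[O:6])[c:9]1ccccc1`. The step drawn here, read from left to right, is a Chapman rearrangement. On the left-hand side, N2 carries a methyl group and a double bond to C5. C5 bears a phenyl ring with a fluorine on the ring carbon ortho to the point of attachment, and its third partner is O6. O6 links C5 to C9, the ipso carbon of a second phenyl ring, and this left-hand molecule is an aryl imidate. As drawn, the methyl group and O6 stand trans across the N2-C5 double bond. C9 has no hydrogen, its two ring neighbours each bear one, and its ring has no substituent beyond O6. On the right-hand side the same atoms make up an amide: N2 holds three carbons, namely the methyl carbon, C5 and C9, and C5 is a carbonyl carbon with O6 as its oxygen. Both molecules are neutral isomers, and no second reactant is drawn. C9-O6 breaks and C9-N2 forms, and with that the aryl carbon C9 passes from O6 to N2. In the same step O6-C5 rises to a double bond and C5-N2 drops to a single bond. All barriers rest on electronic energies from B3LYP-D3(BJ)/def2-SVP; no structure was relaxed in a solvent model: each such model acts on the gas-phase geometries as they are; a barrier is counted from the reactant at its lowest located minimum. The barrier of this step is 40.2 kcal/mol in the gas phase, 39.1 kcal/mol in a conductor-like polarizable continuum model of acetonitrile: the change of medium shifts the barrier by -1.1 kcal/mol. In the class as counted, 151 steps, a median shift of -2.1 kcal/mol is found, and a span of -3.5 kcal/mol to -1.1 kcal/mol for eight of ten; this step, itself counted, lies at the upper edge of that span. Turning to a further step of this class, to get the barrier in the conductor-like model of acetonitrile, take 2.1 kcal/mol off the one in the gas phase, the margin being 1.4 kcal/mol, the span's greatest distance from the median; the margin speaks of the shift alone and leaves open whether the continuum model is right; more than half of the median shift is margin here (1.4 kcal/mol of 2.1 kcal/mol): the direction carries to a further step, the size much less so. Taking this step as the case, 40.2 kcal/mol less 2.1 kcal/mol is 38.1 kcal/mol, and the calculation in the conductor-like model of acetonitrile has 39.1 kcal/mol; the gap, 1.0 kcal/mol, lies inside the margin; with nothing taken off the gap would be 1.1 kcal/mol.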